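Bonds to make and break in `CN[CH:6]=[O:8].C[C:9](=O)[CH:5](C)[CH3:2]>>C[CH:5]=[CH2:2].CN[CH:6]([OH:8])[C:9](C)=O`: C9-C6 and H2-O8 form, C5-C9 and C2-H2 break. A class here gathers steps in which the same bonds change; in this step a carbon-carbon bond forms, a hydrogen-oxygen bond forms, a carbon-carbon bond breaks, a carbon-hydrogen bond breaks, a carbon-carbon single bond becomes a double bond and a carbon-oxygen double bond becomes a single bond; its fellow members are steps that start from two molecules, from a public data set, recomputed here. The sorting looks at the changing bonds and at which of them share an atom, at nothing beyond in the molecules; the members hold up to 10 non-hydrogen atoms.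

Now the two molecules, atom by atom, for when I come back to this. The first, `CN[CH:6]=[O:8]`, is a formamide with a methyl group on nitrogen. Its reacting carbon C6 carries one hydrogen, that nitrogen and the doubly bonded O8. The second, `C[C:9](=O)[CH:5](C)[CH3:2]`, is methyl isopropyl ketone. C9 is its carbonyl carbon, bearing a methyl group and the carbonyl oxygen besides its link to C5. C5 is the methine carbon of the isopropyl group, with one hydrogen, one methyl group and the methyl carbon C2, and C2 is the carbon that holds H2.

Two things travel in this step. The acetyl unit, meaning C9 with its methyl group and its oxygen, moves from C5 to C6: C5-C9 breaks and C9-C6 forms. H2 moves from C2 to O8: C2-H2 breaks and H2-O8 forms. At the saddle point the reacting atoms form a ring of six atoms, running C9, C6, O8, H2, C2, C5 and back to C9.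

C5-C2 rises to a double bond, which gives propene, `C[CH:5]=[CH2:2]`, with one hydrogen and a methyl group on C5 and two hydrogens on C2. C6-O8 drops to a single bond, and C6 in `CN[CH:6]([OH:8])[C:9](C)=O` now bears the acetyl group and a hydroxyl group beside its hydrogen and nitrogen.

Gas phase, electronic energies, barriers from the separated molecules; the geometries come from B3LYP-D3(BJ)/def2-SVP. +2.0 kcal/mol: by so much this step's barrier moves from M06-2X/def2-TZVP, 87.6 kcal/mol, to ωB97M-V/def2-TZVP, 89.6 kcal/mol. In its class, 48 steps computed alike, the same change comes to +1.4 kcal/mol in the median and to between +0.3 kcal/mol and +2.6 kcal/mol in eight of ten: this step lies inside that span. Take the barrier at M06-2X/def2-TZVP of a next step computed alike and add the median of its class; the barrier at ωB97M-V/def2-TZVP should lie within 1.2 kcal/mol of that: the sum lay that near in eight of ten or more of the steps counted. This step's own barriers, 87.6 kcal/mol at M06-2X/def2-TZVP and 89.6 kcal/mol at ωB97M-V/def2-TZVP, differ by 2.0 kcal/mol; with the median added the sum reads 89.0 kcal/mol and misses by 0.6 kcal/mol: within the allowance. This step is itself among the 48 steps counted.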